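`O=C1CC[N+:1](=[CH2:2])[N-:5]1.Fc1ccc([C:4]#[CH:7])cc1>>O=C1CC[N:1]2[CH2:2][CH:7]=[C:4](c3ccc(F)cc3)[N:5]12`

`O=C1CC[N+:1](=[CH2:2])[N-:5]1.CC(C)(C)[C:4]#[CH:7]>>CC(C)(C)[C:4]1=[CH:7][CH2:2][N:1]2CCC(=O)[N:5]21`

The two reactions drawn here belong to one class: read from left to right, each is a 1,3-dipolar cycloaddition of an azomethine imine to an alkyne.

The single change between the two structures is the group on C4 of the alkyne: a 4-fluorophenyl group in the 4-fluorophenyl member, a tert-butyl group in the tert-butyl member. The alkyne is terminal in both, and C7 carries a hydrogen. Its partner is one and the same azomethine imine in both members. This molecule is a five-membered ring that holds two adjacent nitrogens, two methylene groups and a carbonyl group, with a further methylene outside the ring, joined to a ring nitrogen by a double bond. In the labels of the drawing, N1 bears the formal positive charge and the double bond to C2, while N5 bears the formal negative charge and is attached to the carbonyl carbon. Two bonds form in each reaction: C2-C7 joins the outer methylene to the terminal alkyne carbon, and N5-C4 joins the negatively charged nitrogen to the alkyne carbon that bears the varied group. No bond is drawn as breaking. C2-N1 drops to a single bond, and C7-C4 drops to a double bond. The varied group sits directly on C4, an atom that gains a bond in the reaction. Each product is an uncharged bicycle of two five-membered rings that share the nitrogen-nitrogen bond, and the newly formed ring contains one carbon-carbon double bond.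

The kind of energy and the medium stay the same throughout: electronic energy, in the gas phase; for either member a barrier is the height above the separated molecules; gaps of 1.0 kcal/mol or less are left uncalled; the geometries come from B3LYP-D3(BJ)/def2-SVP for both levels.

At B3LYP-D3(BJ)/def2-SVP the barrier is 3.2 kcal/mol for the 4-fluorophenyl member and 3.8 kcal/mol for the tert-butyl member; at 0.6 kcal/mol apart the two are too close to call.

At B3LYP-D3(BJ)/def2-TZVP one finds a barrier of 7.5 kcal/mol for the 4-fluorophenyl member and of 9.0 kcal/mol for the tert-butyl member; the gap is 1.5 kcal/mol, and the lower barrier is the 4-fluorophenyl member's.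

The barriers move by +4.3 kcal/mol for the 4-fluorophenyl member and by +5.2 kcal/mol for the tert-butyl member between B3LYP-D3(BJ)/def2-SVP and B3LYP-D3(BJ)/def2-TZVP; the tert-butyl member's barrier less the 4-fluorophenyl member's makes a gap of +0.6 kcal/mol before the change and of +1.5 kcal/mol after, a move of 0.9 kcal/mol.

Among 99 counted pairs that 121 reactions of the class form, the sizes of the moves have these medians: 3.6 kcal/mol for a barrier, 0.2 kcal/mol for a gap; for eight of ten gaps the move is 0.7 kcal/mol or less; the order that is called at B3LYP-D3(BJ)/def2-SVP, in 71 pairs, stands at B3LYP-D3(BJ)/def2-TZVP in 65, is turned round in 1 and is too close to call in 5; this pair is one of those counted.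

Turning to a further pair of the class, what the gap is at B3LYP-D3(BJ)/def2-SVP serves as the estimate at B3LYP-D3(BJ)/def2-TZVP, and eight of ten stay within 0.7 kcal/mol of that; a barrier by itself moves by 3.6 kcal/mol in the median, at least twice as far as a gap (0.2 kcal/mol); what is counted is what the change of level does to a pair's gap, not the error of either level.

Worked on this pair: a move of 0.9 kcal/mol, beyond the allowance of 0.7 kcal/mol; too close to call at B3LYP-D3(BJ)/def2-SVP, the pair's order is called at B3LYP-D3(BJ)/def2-TZVP: the 4-fluorophenyl member has the lower barrier.

How often such an estimate holds was counted on some computed cases of the class; for further cases it may hold less often.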